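Let me start with what the forecaster could see, and what it could not. It had the drawn structures, the list of bonds that change, the level and the medium, and it had no number of the calculation. You now get the same view: `C[C@H:6]1[CH:1]=[C:2](OC(F)(F)F)[CH2:5][C:7](=O)[O:3]1>>C/[CH:6]=[CH:1]\[C:2](OC(F)(F)F)=[CH2:5].O=[C:7]=[O:3]`. The step drawn here, read from left to right, is a retro-hetero-Diels-Alder loss of carbon dioxide from a 3,6-dihydro-2-pyranone to a diene.

What can you read off the drawing? The reactant is a six-membered ring with a carbonyl group next to the ring oxygen. C7 is the carbonyl carbon, and C5 is the methylene carbon that links it to C2. C2 carries the trifluoromethoxy group, and C6 carries the methyl group and is joined to O3. C5-C7 and C6-O3 break. C5-C2, C1-C6 and O3-C7 each rise to a double bond, and C2-C1 drops to a single bond. A diene and carbon dioxide come away as two molecules.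

What did the forecaster make of this? It reasoned that both bonds would break at once, with six electrons moving around the ring. The forecaster argued that the methyl group should stabilize partial positive charge on C6, and that O3 could carry partial negative charge. It concluded that C6-O3 should be the more advanced of the two. The forecaster thought the oxygen of the trifluoromethoxy group would still donate somewhat into the double bond between C1 and C2, and, mistakenly, that this should raise the electron density at C5, though donation into that bond enriches C1, not the saturated C5. It inferred that C5-C7 should lag behind, and that C6-O3 would be noticeably longer at the transition state. Both bonds should be stretched beyond a normal single bond, and neither should be severed yet. For the barrier, the forecaster argued that the formation of carbon dioxide and the help of the ring oxygen should ease the extrusion. It also thought that the methyl group and the partial polarization should bring the barrier slightly down. With bond breaking and diene conjugation only partly developed, the transition state should sit in the central region of the path.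

Where does the calculation put the two bonds? Take C5-C7. The optimised structures have a C5-C7 distance of 1.52 Å at the reactant end of the path and a C5-C7 distance of 1.76 Å at the transition state. The forecast of 2.15 Å for C5-C7 is 0.39 Å longer than the calculated value.

Now C6-O3. Here the calculation has a C6-O3 distance of 1.44 Å at the reactant end of the path and a C6-O3 distance of 2.24 Å at the transition state. The forecast of 2.30 Å for C6-O3 is 0.06 Å longer than the calculated value and counts as a hit.

What does the motion over the top look like? It comes with a single imaginary frequency of 490i cm-1. C5-C7 makes up 54% of the stretching of the two breaking bonds in the imaginary mode, while C6-O3 makes up 46% of the stretching of the two breaking bonds in the imaginary mode.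

Energies come next, and barriers are counted from the reactant at its lowest located minimum; unless something else is named they are given in electronic energy, in the gas phase, at B3LYP-D3(BJ)/def2-SVP. Between the two sides of the reaction stands a reaction energy in electronic energy between the separate, relaxed molecules of the two sides at B3LYP-D3(BJ)/def2-SVP in the gas phase that comes to 3.4 kcal/mol. How high is the top? The calculation arrives at a barrier in electronic energy above the reactant at its lowest located minimum at B3LYP-D3(BJ)/def2-SVP in the gas phase that comes to 40.3 kcal/mol. The blind forecast of 38.0 kcal/mol for the barrier in electronic energy above the reactant at its lowest located minimum at B3LYP-D3(BJ)/def2-SVP in the gas phase lies 2.3 kcal/mol under the calculated value.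

One question remains, and for it the charges are IAO charges and the bond orders are of Wiberg's kind, in the IAO basis. How far have the bonds come? For the breaking pair the calculation has C5-C7 with a bond order of 0.63 at the transition state and C6-O3 with a bond order of 0.23. In the diene part you find C5-C2 with a bond order of 1.24, C1-C6 with a bond order of 1.47 and C2-C1 with a bond order of 1.37. The carbon dioxide unit has O3-C7 with a bond order of 1.52. Along the path C6-O3 changes before C5-C7, and along the path the bonds change in one stage. C5-C7 stands at 34% of its change in bond order at the transition state, and C6-O3 stands at 75% of its change in bond order. The two breaking bonds have made 54% of their change in bond order on average, with a synchronicity of 0.63 at the transition state. The blind forecast that the transition state would be central holds: this is a central transition state.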